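In `N#CC[C:8](=[O:5])[CH:1]=[C:2]=[O:6].[CH2:10]=[O:9]>>N#CC[C:8]1=[CH:1][C:2](=[O:6])[O:9][CH2:10][O:5]1`, the bonds to be made are O5-C10 and C2-O9; none has to be broken outright, and every atom of both reactants stays in the product. The other changes are changes of bond order. C10-O9 drops to a single bond, so the carbonyl carbon of formaldehyde becomes a methylene carbon lying between O5 and O9. O5-C8 drops to a single bond, so the ketone oxygen O5 becomes a ring oxygen. C1-C2 drops to a single bond and C8-C1 rises to a double bond, so the ring of the product holds one carbon-carbon double bond. C2-O6 is drawn as a double bond in both structures. C2, the central carbon of the ketene, starts with double bonds to C1 and O6; it ends with single bonds to C1 and O9 and a double bond to O6, as the carbonyl carbon of an ester group. C8, the ketone carbon, carries the cyanomethyl group in both structures, and no bond of that group changes as drawn. C1 keeps its hydrogen and stands between C8 and C2 in both structures. C10 keeps its two hydrogens. Counting round the product gives O5, C8, C1, C2, O9 and C10: a six-membered ring with two oxygens separated by the methylene carbon. Four ring atoms, O5, C8, C1 and C2, come from the ketene, and two, C10 and O9, from formaldehyde. Each new bond joins an oxygen to a carbon: the oxygen of formaldehyde ends on the ketene carbon C2, and its carbon ends on the ketone oxygen O5. Each number in a solvent rests on single points at the gas-phase geometries, in electronic energy at B3LYP-D3(BJ)/def2-SVP, and is set against the gas phase; the barrier is counted from the complex of the two partners; up to 0.5 kcal/mol counts as about the same. The calculation gives this step a barrier of 4.3 kcal/mol in the gas phase. For acetonitrile, the conductor-like model raises the barrier by 0.7 kcal/mol; SMD raises it by 0.3 kcal/mol: the second counts as about the same as in the gas phase. For toluene, the conductor-like model raises the barrier by 0.4 kcal/mol; SMD raises it by 0.2 kcal/mol: both count as about the same as in the gas phase. Acetonitrile and toluene leave the barrier about where the other does, 0.3 kcal/mol apart, both in the conductor-like model. By charge is meant the IAO charge. The labelled atoms are, as drawn, C1, C2 and C8 of the ketene chain, the oxygens O5 and O6 on that chain, and C10 and O9 of formaldehyde; at them O5-C10 and C2-O9 form, C8-C1 rises to a double bond, and O5-C8, C1-C2 and C10-O9 drop to single bonds, while C2-O6 is drawn double in both structures. The labelled atoms bear about as much charge, whatever its sign, at the transition state as at the reactant end of the path. Take 100 steps computed alike whose labelled atoms bear about as much charge, signs aside, at the transition state: acetonitrile in the conductor-like model lowers the barrier in 48 of them, leaves it about the same in 35 and raises it in 17; this step is among the 17 with the higher barrier; in SMD acetonitrile leaves this step's barrier about the same.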